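`O=CC[C:7](=[O:2])[CH2:3][SiH3:6]`

A silyl group, with silicon labelled Si6, sits on the methylene carbon C3. C3 is bonded to the carbonyl carbon C7, which carries the oxygen O2 and also a chain ending in an aldehyde group. The step as drawn is `O=CC[C:7](=[O:2])[CH2:3][SiH3:6]>>O=CC[C:7]([O:2][SiH3:6])=[CH2:3]`. Si6-O2 forms and Si6-C3 breaks; C7-O2 drops to a single bond and C3-C7 rises to a double bond. The step drawn here, read from left to right, is a 1,3-shift of a silyl group from carbon to oxygen.

From the structures one would expect Si6 to migrate through a cyclic arrangement in which it would be attached to C3 and O2 at once. The forecaster reasoned that silicon could accept the oxygen lone pair while its bond to carbon was still largely intact. The forecaster expected Si6-O2 to develop first and Si6-C3 to rupture somewhat later. The forecaster reasoned that trading a silicon-carbon bond for a stronger silicon-oxygen bond would make the step exothermic. The forecaster argued that this would keep the transition state from lying far past the midpoint, and that the rearrangement around silicon would keep it from being truly early. The forecaster concluded that the transition state would be central. The forecaster pictured one continuous motion over a single saddle. The forecaster assumed that the aldehyde chain would change the barrier only marginally, and that the height could be estimated from the silyl shift alone.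

For everything that comes next, the level is B3LYP-D3(BJ)/def2-SVP in the gas phase and the energies are given in electronic energy, unless something else is named; a barrier is counted from the minimum at the reactant end of the path. By bond order is meant the Wiberg bond order in the IAO basis, by charge the IAO charge. The atoms to watch along the path are Si6, O2 and C3: 2% into the stretch of the path in which the bonds change, the electronic energy at B3LYP-D3(BJ)/def2-SVP in the gas phase stands at 6.7 kcal/mol above the minimum at the reactant end of the path; Si6-O2 is 2.54 Å long (bond order 0.06), Si6-C3 is 1.93 Å long (0.86).

Where on the path does the transition state lie? The transition state comes at 60% of the stretch of the path in which the bonds change. The bonds to read at that saddle are Si6-O2 and Si6-C3: 60% into the stretch of the path in which the bonds change, the electronic energy at B3LYP-D3(BJ)/def2-SVP in the gas phase stands at 31.7 kcal/mol above the minimum at the reactant end of the path; Si6-O2 is 1.94 Å long (bond order 0.43), Si6-C3 is 2.26 Å long (0.41).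

How far have the two bonds come there? The blind forecast that the transition state would be central holds: the two forming and breaking bonds have made 55% of their change in bond order at the transition state, on average: by that measure (under 40% early, over 60% late) it is central; where it lies on the way, in per cent of the stretch, is another measure.

Do Si6-O2 and Si6-C3 change one after the other? At the transition state, Si6-C3 and Si6-O2 are about equally far along. Along the stretch, Si6-O2 reaches half of its change at 57% of the stretch of the path in which the bonds change, and Si6-C3 reaches half of its change at 57% of that stretch. The sequence: the blind forecast that Si6-O2 would change before Si6-C3 along the path stays open: the calculation does not settle it. The forecast that the path would run in one stage holds: along the path the bonds change in one stage.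

The height of the climb comes out as a barrier of 27.6 kcal/mol in electronic energy above the minimum at the reactant end of the path at ωB97M-V/def2-TZVP//B3LYP-D3(BJ)/def2-SVP in the gas phase. The figure for the path itself is a barrier of 31.7 kcal/mol in electronic energy above the minimum at the reactant end of the path at B3LYP-D3(BJ)/def2-SVP in the gas phase. The blind forecast of 28.0 kcal/mol for the barrier in electronic energy above the minimum at the reactant end of the path at B3LYP-D3(BJ)/def2-SVP in the gas phase came out 3.7 kcal/mol too low.

At 60% of the stretch of the path in which the bonds change the path is not yet at its end: the energy there lies 37.9 kcal/mol above the minimum at the product end of the path. The step closes with a -6.2 kcal/mol reaction energy in electronic energy between the minima at the two ends of the path at B3LYP-D3(BJ)/def2-SVP in the gas phase.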